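`CC(=O)/[CH:2]=[N+:1](/C)[O-:3].FC(F)(F)[N:7]=[CH2:8]`

What happens to this ring closure when the group on N7 of the imine is cyanomethyl in place of trifluoromethyl?

Let us begin with what stays the same. Both reactions start from one dipole, `CC(=O)/[CH:2]=[N+:1](/C)[O-:3]`. C2 bears a carbonyl group that stays intact, N1 carries a methyl group and the formal positive charge, and O3 carries the formal negative charge. Both partners are imines with a methylene end, C8, doubly bonded to N7. The bonds to be made are also the same in both: C2-N7 forms and O3-C8 forms. C2-N1 and N7-C8 each drop to a single bond. Here is the reaction of the trifluoromethyl member, `CC(=O)/[CH:2]=[N+:1](/C)[O-:3].FC(F)(F)[N:7]=[CH2:8]>>CC(=O)[C@H:2]1[N:1](C)[O:3][CH2:8][N:7]1C(F)(F)F`, and C2, N1, O3, C8 and N7 end up in a ring of five atoms.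

Now the difference. The trifluoromethyl member uses `FC(F)(F)[N:7]=[CH2:8]`, and the cyanomethyl member uses `N#CC[N:7]=[CH2:8]`. In the trifluoromethyl group, the carbon bonded to N7 carries three fluorine atoms. In the cyanomethyl group, a methylene carbon stands between N7 and the cyano group. Either way, the changed group sits directly on N7, an atom that gains a bond. N7 is one end of the new bond C2-N7.

That leaves several questions. How high is each barrier? What charge sits on N7 and on C8 as the bonds form? How evenly do the bonds change, and where does the step end?

Take the barrier to begin with. Unless something else is named, barriers are counted from the separated molecules and given in electronic energy, in the gas phase, at ωB97M-V/def2-TZVP//B3LYP-D3(BJ)/def2-SVP. In the calculation, going from the trifluoromethyl member to the cyanomethyl member raises the barrier in electronic energy above the separated molecules at ωB97M-V/def2-TZVP//B3LYP-D3(BJ)/def2-SVP in the gas phase by 3.2 kcal/mol, from 10.9 kcal/mol to 14.1 kcal/mol.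

Next, look at each transition state. That of the trifluoromethyl member is exo, with the carbonyl group on C2 s-trans to the C2-N1 double bond. That of the cyanomethyl member is exo, with that carbonyl group again s-trans. By bond order is meant the Wiberg bond order in the IAO basis, by charge the IAO charge, at B3LYP-D3(BJ)/def2-SVP.

Start at N7, which carries the changed group and is the imine's end of C2-N7. At this atom, the charge on N7 at the transition state of the trifluoromethyl member, -0.42 e, is more negative than that at the transition state of the cyanomethyl member, -0.34 e. Then move across the imine's double bond to C8, the imine's end of O3-C8. For that end of the imine, the charge on C8 at the transition state of the cyanomethyl member, -0.05 e, is more negative than that at the transition state of the trifluoromethyl member, -0.02 e.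

Now turn to the dipole's ends of these bonds, C2 and O3, and to the progress of the two new bonds. The two members are about the same in the mean share of their change in bond order that the two forming bonds have made, the charge on C2 and the charge on O3, all at the transition state.

How evenly do the bonds change? In the optimised structures, the synchronicity at the transition state of the cyanomethyl member, 0.85, is larger than that at the transition state of the trifluoromethyl member, 0.71. On the path from reactants to product, the transition state is central in both members.

Where does the step end? For the finished ring, the reaction energy in electronic energy between the separate, relaxed molecules of the two sides at ωB97M-V/def2-TZVP//B3LYP-D3(BJ)/def2-SVP in the gas phase for the trifluoromethyl member, -27.9 kcal/mol, is lower than that for the cyanomethyl member, -25.3 kcal/mol.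

Finally, compare the method behind the geometries, which has its own pair of barriers: the barrier in electronic energy above the separated molecules at B3LYP-D3(BJ)/def2-SVP in the gas phase for the trifluoromethyl member, 8.3 kcal/mol, is lower than that for the cyanomethyl member, 10.9 kcal/mol.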